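I start with the drawing: `N[CH:7]([CH:9]=O)[CH:4](O)[CH3:2]`. C7 carries the amino group and the formyl carbon C9. Next to it sits C4, which carries the hydroxyl group and the methyl carbon C2. C4 and C7 are joined by a single bond. So the two carbons that will move, C2 and C9, hang on neighbouring atoms.

Now the products: `N/[CH:7]=[CH:4]/O` and `O=[CH:9][CH3:2]`. I go through the bonds one by one. C4-C2 breaks. C7-C9 breaks. C2-C9 forms, and that makes the methyl and the formyl group into one small aldehyde. C4-C7 rises to a double bond, with the amino group on one end and the hydroxyl group on the other. Two bonds break, one bond forms.

I count the reacting atoms: C2, C4, C7, C9. At the saddle point they form a ring of four atoms.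

The saddle point and the minima on both sides of it were optimised at B3LYP-D3(BJ)/def2-SVP in the gas phase. The other levels are single points on those geometries. That leaves me with questions. How high is the barrier for this step? What does leaving the geometry's own level do to that number? I need a convention before any energy: unless something else is named, an energy here is an electronic energy at B3LYP-D3(BJ)/def2-SVP in the gas phase, and a barrier is counted from the minimum at the reactant end of the path.

I take the shifts before the barriers. I keep the basis set and go to the level that has the dispersion correction removed: set against B3LYP-D3(BJ)/def2-SVP, B3LYP/def2-SVP//B3LYP-D3(BJ)/def2-SVP moves the barrier, counted from the minimum at the reactant end of the path, by 0.3 kcal/mol, which counts as about the same, both in electronic energy in the gas phase. Then I go to the remaining level, with its own basis set: set against B3LYP-D3(BJ)/def2-SVP, M06-2X/def2-TZVP//B3LYP-D3(BJ)/def2-SVP raises the barrier, counted from the minimum at the reactant end of the path, by 3.6 kcal/mol, both in electronic energy in the gas phase.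

Now the barriers themselves, in the same order. For the geometry's own level I note a 79.4 kcal/mol barrier in electronic energy above the minimum at the reactant end of the path at B3LYP-D3(BJ)/def2-SVP in the gas phase. The second entry is a 79.7 kcal/mol barrier in electronic energy above the minimum at the reactant end of the path at B3LYP/def2-SVP//B3LYP-D3(BJ)/def2-SVP in the gas phase. The third entry is an 83.0 kcal/mol barrier in electronic energy above the minimum at the reactant end of the path at M06-2X/def2-TZVP//B3LYP-D3(BJ)/def2-SVP in the gas phase.

What about the energy between the two ends of the path? I keep the order. The calculation finds a reaction energy in electronic energy between the minima at the two ends of the path at B3LYP-D3(BJ)/def2-SVP in the gas phase that comes to 16.9 kcal/mol. Next comes a reaction energy in electronic energy between the minima at the two ends of the path at B3LYP/def2-SVP//B3LYP-D3(BJ)/def2-SVP in the gas phase that comes to 15.8 kcal/mol. I close the list with a reaction energy in electronic energy between the minima at the two ends of the path at M06-2X/def2-TZVP//B3LYP-D3(BJ)/def2-SVP in the gas phase that comes to 19.2 kcal/mol.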